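What is the barrier? I turn to the drawing: `O(c1c2cc(OC)c(cc2ncc1)OC)c1cc[c:3]2[c:5](nn(c2c1)C)[NH:6][C:7]([CH:2]1CC1)=[O:4]`. I see a dimethoxyquinoline joined through an oxygen to a methylindazole. C5 of the five-membered ring carries N6. N6 carries H6 and C7. C7 carries O4 and C2 of the cyclopropyl ring. The moving part is C7-N6. The step is a turn around the bond from carbon to nitrogen of an N-aryl amide. I trace that one turn. Behind energies and coordinates stands OrbMol v2 (a neural network potential).

The forecaster saw only the drawing and took the start for an ordinary secondary amide, close to planar, with H6 anti to O4 and the indazole ring beside O4. It reasoned that a ring hydrogen on the carbon next to C3 touched O4 weakly, that H6 sat near the ring nitrogen next to C5, and that both contacts were lost in the end form. It judged that the ring, lying beside the cyclopropyl group there, had to twist out of the amide plane and give up some conjugation with N6, which put the end uphill, somewhat more than in a plain anilide. It traced the barrier to the breaking of overlap between the N6 lone pair and the carbonyl, and it thought that overlap already weakened by leakage into the electron-poor ring and by donation from the cyclopropyl group. It added that at the saddle the lone pair could delocalise into the ring for some compensation, which placed the barrier below that of a simple alkyl amide. It also pictured N6 pyramidalising at the saddle while C7-N6 lost double-bond character and stretched.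

I start with the height. The zero is the starting minimum, with gas-phase electronic energy, except where stated. The path tops out at a saddle point 15.4 kcal/mol above the start in electronic energy. The path started from a single initial conformer. How did the forecast do? The forecast of 16.0 kcal/mol for the barrier in electronic energy came out 0.6 kcal/mol too high. With thermal terms I get 15.3 kcal/mol as the free energy of activation at 298 K (Grimme's treatment of low modes). That leaves a return barrier of 13.8 kcal/mol in electronic energy. And the end? The second minimum sits 1.6 kcal/mol above the first in electronic energy. The free energy of the step at 298 K comes to 1.6 kcal/mol. The forecast of 4.5 kcal/mol for end minus start in electronic energy was 2.9 kcal/mol too high. The potential stands in for ωB97M-V with def2-TZVPD.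

Now the motion. In the form it leaves C5 stands on the side of O4, and in the form it reaches H6 does. The torsion O4-C7-N6-H6 reads 60° at the saddle point, against about 170° in the form it leaves and about 10° in the form it reaches. The dihedral angle O4-C7-N6-C5 runs from about 5° through -62° at the transition state to about -175°. At the saddle point C5 and H6 straddle the carbonyl plane and lean toward O4. At the transition state C7-N6 stands at 1.46 Å; it is 1.37 Å in the form it leaves and 1.38 Å in the form it reaches. The guess of 1.43 Å for the axis at the transition state ended up 0.03 Å too short. C7-O4 measures 1.20 Å at the saddle point, against 1.22 Å in the form it leaves and 1.22 Å in the form it reaches. C7-C2 goes from 1.49 Å in the form it leaves to 1.48 Å at the saddle and to 1.49 Å in the form it reaches. The total of the bond angles around N6 goes from 358° in the form it leaves to about 335° at the transition state and to 360° in the form it reaches. C5-N6 turns as well on the way. The tilt about C5-N6, counted from flat, moves from about 35° through about 50° in the transition state to about 55°. Only one of the two ways over the top was computed.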